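Two bonds have to be made in `O=C[C:4]([CH:9]=[CH2:7])=[CH2:1].FC[CH:2]=[O:3]>>O=C[C:4]1=[CH:9][CH2:7][O:3][C@@H:2](CF)[CH2:1]1`: C1-C2 and C7-O3. I read the other changes off the drawing. C4-C9 rises to a double bond. C1-C4 drops to a single bond. C9-C7 drops to a single bond. C2-O3 drops to a single bond. Now the substituents. C4 carries the aldehyde group, and it keeps that group in the product. C2 carries the fluoromethyl group. I walk round the ring of the product: C1, C4, C9, C7, O3, C2. That makes six atoms.

As drawn, from left to right, this step is a hetero-Diels-Alder reaction of a diene with a heterodienophile.

Now I fix the structures. The saddle point and the minima on both sides were optimised at B3LYP-D3(BJ)/def2-SVP. At the saddle point the reacting atoms form a ring of six atoms, and the shape is endo. Every other level here is a single point on those structures. So I have one saddle point and several levels. What barrier does each level give? What reaction energy does each level give? How far does each barrier stand from the barrier at the level of the optimisation?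

I need a convention before any energy. Unless the sentence names something else, read every energy as electronic energy at B3LYP-D3(BJ)/def2-SVP in the gas phase and every barrier as measured from the separated molecules. My starting number is a 14.7 kcal/mol barrier in electronic energy above the separated molecules at B3LYP-D3(BJ)/def2-SVP in the gas phase.

Now I change the basis set and keep the functional. The same saddle point then carries a 19.3 kcal/mol barrier in electronic energy above the separated molecules at B3LYP-D3(BJ)/def2-TZVP//B3LYP-D3(BJ)/def2-SVP in the gas phase. Next I change the functional and keep the basis set. The calculation gives a 21.1 kcal/mol barrier in electronic energy above the separated molecules at ωB97M-V/def2-TZVP//B3LYP-D3(BJ)/def2-SVP in the gas phase. One level remains, with its own functional and the basis set I started from. There the step has an 18.3 kcal/mol barrier in electronic energy above the separated molecules at ωB97X-D/def2-SVP//B3LYP-D3(BJ)/def2-SVP in the gas phase.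

Now the two ends of the path. I take the levels in the same order. I begin with a reaction energy that comes to -33.9 kcal/mol in electronic energy between the separate, relaxed molecules of the two sides at B3LYP-D3(BJ)/def2-SVP in the gas phase. Next I write down a reaction energy that comes to -27.1 kcal/mol in electronic energy between the separate, relaxed molecules of the two sides at B3LYP-D3(BJ)/def2-TZVP//B3LYP-D3(BJ)/def2-SVP in the gas phase. Then comes a reaction energy that comes to -33.7 kcal/mol in electronic energy between the separate, relaxed molecules of the two sides at ωB97M-V/def2-TZVP//B3LYP-D3(BJ)/def2-SVP in the gas phase. I close this list with a reaction energy that comes to -39.1 kcal/mol in electronic energy between the separate, relaxed molecules of the two sides at ωB97X-D/def2-SVP//B3LYP-D3(BJ)/def2-SVP in the gas phase.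

Back to the barriers. I set each level beside the level of the optimisation, one at a time, in the order I have used so far. For the change of basis set, set against B3LYP-D3(BJ)/def2-SVP, B3LYP-D3(BJ)/def2-TZVP//B3LYP-D3(BJ)/def2-SVP raises the barrier, counted from the separated molecules, by 4.6 kcal/mol; both barriers are in electronic energy in the gas phase. For the next level, set against B3LYP-D3(BJ)/def2-SVP, ωB97M-V/def2-TZVP//B3LYP-D3(BJ)/def2-SVP raises the barrier, counted from the separated molecules, by 6.4 kcal/mol; both barriers are in electronic energy in the gas phase. For the remaining level, set against B3LYP-D3(BJ)/def2-SVP, ωB97X-D/def2-SVP//B3LYP-D3(BJ)/def2-SVP raises the barrier, counted from the separated molecules, by 3.6 kcal/mol; both barriers are in electronic energy in the gas phase.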